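Question: what barrier does the calculation give for the step `[H]/N=[C:9](/[N:3]=[C:2](\C)N)[NH:1]C>>C[C:2](N)([N:3]=[C:9]=N)[NH:1]C`, and how does that barrier stand among the steps of its class?

As drawn, C9 of the reactant carries three nitrogens: N1, which bears one hydrogen and a methyl group; N3; and a terminal imine nitrogen with its hydrogen, joined to C9 by a double bond. Across N3, C2 carries a methyl group and an amino group and is double-bonded to N3.

The steps of one class all share one pattern of changing bonds between the same elements; in this step a carbon-nitrogen bond forms, a carbon-nitrogen bond breaks, a carbon-nitrogen single bond becomes a double bond and a carbon-nitrogen double bond becomes a single bond; the members are steps that start from one molecule, taken from a public data set and computed anew. Membership goes by the changing bonds and by which of them share an atom, not by what else the molecule bears; the largest member has 10 non-hydrogen atoms.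

The reactant is an open chain in which N3 links C2 and C9. The methylamino group passes from C9 to C2: N1-C2 forms and N1-C9 breaks. C2-N3 drops to a single bond, and C9-N3 rises to a double bond. N1 is the one atom common to the bond that forms and the bond that breaks, and N3 is the one atom common to the two bonds that change order. At the saddle point N1, C2, N3 and C9 form a ring of four atoms. The product `C[NH:1][C:2](C)(N)[N:3]=[C:9]=N` is a carbodiimide: C9 now stands between two double bonds, to N3 and to the terminal nitrogen, and C2 is a saturated carbon bearing N1, N3, the methyl group and the amino group.

Both barriers are electronic energies in the gas phase, counted from the minimum at the reactant end of the path, on geometries from B3LYP-D3(BJ)/def2-SVP. From B3LYP/def2-SVP to B3LYP-D3(BJ)/def2-SVP this step's barrier goes from 51.3 kcal/mol to 49.7 kcal/mol: by -1.6 kcal/mol. The class's own record, 116 steps computed alike: a median move of -0.7 kcal/mol, eight of ten from -2.3 kcal/mol to 0.0 kcal/mol: this step lies inside that span. Here the allowance outweighs the class's median move, -0.7 kcal/mol; take the barrier at B3LYP/def2-SVP of a next step computed alike and add the median of its class; the barrier at B3LYP-D3(BJ)/def2-SVP should lie within 1.6 kcal/mol of that: in the class itself that held for eight of ten or more of the steps. Left as it stands, this step's 51.3 kcal/mol at B3LYP/def2-SVP lies 1.6 kcal/mol from its barrier at B3LYP-D3(BJ)/def2-SVP; adding the median gives 50.6 kcal/mol and leaves 0.9 kcal/mol: within the allowance. The 116 steps counted include this step.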